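For the step `FC(F)(F)[C:6]#[N+:9][N-:5]c1ccccc1.Cl[C:2]#[CH:7]>>FC(F)(F)[c:6]1[n:9][n:5](-c2ccccc2)[c:2](Cl)[cH:7]1`, where on the path does the transition state lie, how high is the barrier, and do the two new bonds form together or one after the other?

Begin with the left side as drawn. There stands `FC(F)(F)[C:6]#[N+:9][N-:5]c1ccccc1`, whose reacting part is the chain of C6, N9 and N5. C6 carries the trifluoromethyl group, N5 carries the phenyl ring, and N9 stands between these two atoms and bears no group of its own. The formal charges are plus on N9 and minus on N5. Beside it stands `[CH:7]#[C:2]Cl`, with a triple bond between C2 and C7; C2 carries the chlorine and C7 carries the hydrogen. C6 and N5 are the two ends of the chain, and C7 and C2 are the two ends of the triple bond. Two bonds must form, C6-C7 and N5-C2. These pair the carbon bearing the trifluoromethyl group with the carbon bearing hydrogen, and the nitrogen bearing the phenyl ring with the carbon bearing chlorine. The drawn product, `FC(F)(F)[c:6]1[cH:7][c:2](Cl)[n:5](-c2ccccc2)[n:9]1`, holds a five-membered ring of three carbons and two nitrogens, with the chlorine on the carbon next to the nitrogen that bears the phenyl ring. C6, N9, N5, C2 and C7 are the ring atoms.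

As drawn, from left to right, this step is a 1,3-dipolar cycloaddition of a nitrile imine to an alkyne.

The setting, unless another is named: electronic energy, B3LYP-D3(BJ)/def2-SVP, the gas phase, with a barrier measured from the complex of the two partners. Bond orders are Wiberg bond orders in the IAO basis and charges are IAO charges.

The distances to read are those of C6-C7 and N5-C2. 2% of the way along the stretch of the path in which the bonds change, the electronic energy at B3LYP-D3(BJ)/def2-SVP in the gas phase lies 7.3 kcal/mol above the complex of the two partners; C6-C7 measures 2.52 Å (bond order 0.09), N5-C2 measures 2.75 Å (0.06).

Where does the transition state lie? 17% of the stretch of the path in which the bonds change lies before the transition state. How high is the barrier there? The climb comes out as a 9.0 kcal/mol barrier at B3LYP-D3(BJ)/def2-SVP in the gas phase, in electronic energy, above the complex of the two partners, and the second calculation of that climb comes out as a 12.2 kcal/mol barrier at ωB97M-V/def2-TZVP//B3LYP-D3(BJ)/def2-SVP in the gas phase, in electronic energy, above the complex of the two partners. How far have the bond changes come at that saddle point? Judged by how far the bond changes have come at the transition state, 13% on average (under 40% early, over 60% late), the transition state is early; the per cent of the stretch says where it lies on the way, which is another measure.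

Do C6-C7 and N5-C2 form together or one after the other? Along the path N5-C2 lags behind C6-C7. How far along the stretch does each of them reach the midpoint of its change? C6-C7 has made half of its change by 42% of the stretch of the path in which the bonds change, and N5-C2 has made half of its change by 60% of that stretch. Along the path the bonds change in one stage.

The atoms to read once more are C6 and C7, then N5 and C2. 75% of the way along the stretch of the path in which the bonds change, the electronic energy at B3LYP-D3(BJ)/def2-SVP in the gas phase lies 52.5 kcal/mol below the complex of the two partners; C6-C7 measures 1.54 Å (bond order 1.09), N5-C2 measures 1.87 Å (0.80). At 75% of that stretch the path is not yet at its end: the energy there lies 57.2 kcal/mol above the minimum at the product end of the path. The whole path carries a reaction energy of -109.7 kcal/mol at B3LYP-D3(BJ)/def2-SVP in the gas phase, in electronic energy, between the minima at the two ends of the path.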